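Bonds to make and break, read off `c1ccc([N-:8][N+:1]#[CH:7])cc1.C[CH:2]=[CH2:5]>>C[C@H:2]1[CH:7]=[N:1][N:8](c2ccccc2)[CH2:5]1`: C7-C2 and N8-C5 form, C7-N1 goes from a triple to a double bond, and C2-C5 drops to a single bond. As drawn, from left to right, this step is a 1,3-dipolar cycloaddition of a nitrile imine to an alkene. The nitrile imine `[CH:7]#[N+:1][N-:8]c1ccccc1` is a chain of three heavy atoms: C7 carries one hydrogen and is triple-bonded to N1, which bears a formal plus charge, and N1 is singly bonded to N8, which bears a formal minus charge and the phenyl ring. The alkene `[CH2:5]=[CH:2]C` has the methyl group and one hydrogen on C2, and C5 is its methylene end. The new thing in `C[C@H:2]1[CH:7]=[N:1][N:8](c2ccccc2)[CH2:5]1` is a five-membered ring with no formal charges on it. In that ring, C2 carries the methyl group and is a stereocentre as drawn, and C7 links C2 to N1. N8, with its phenyl ring, is now bonded to the methylene carbon C5. The geometries come from B3LYP-D3(BJ)/def2-SVP; the barriers, electronic energies in the gas phase, count from the separated molecules. At M06-2X/def2-TZVP this step's barrier is 9.6 kcal/mol, at ωB97M-V/def2-TZVP 8.2 kcal/mol: a move by -1.4 kcal/mol. In its class, 175 steps computed alike, the same change comes to -1.2 kcal/mol in the median and to between -1.7 kcal/mol and -0.7 kcal/mol in eight of ten: this step lies inside that span. Take the barrier at M06-2X/def2-TZVP of a next step computed alike and add the median of its class; the barrier at ωB97M-V/def2-TZVP should lie within 0.5 kcal/mol of that: in the class itself that held for eight of ten or more of the steps. If nothing is added, this step's barrier at M06-2X/def2-TZVP is 1.4 kcal/mol off the one at ωB97M-V/def2-TZVP; once the median is added the distance is 0.2 kcal/mol (the sum: 8.4 kcal/mol): within the allowance. This step does not belong to the 175 steps counted.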